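`COC[N+:1]([BH-:6](C)C)=[C:3](C)C>>COC[N:1]([B:6](C)C)[CH:3](C)C`

`C[BH-:6](C)[N+:1](c1ccco1)=[C:3](C)C>>C[B:6](C)[N:1](c1ccco1)[CH:3](C)C`

One class holds both reactions shown: taken from left to right as drawn, either one is a hydride shift from boron to carbon in the Lewis adduct of a borane and an imine.

Same core in the methoxymethyl member and the 2-furyl member: N1, C3, B6 and H6, with two methyl groups on C3 and two on B6. Left-hand side of each: N1 carries a formal plus charge and a double bond to C3; B6 sits on N1, carries a formal minus charge and holds H6, which gives boron four bonds. Right-hand side of each: a neutral molecule. Boron has three bonds there, to N1 and to its two methyl groups. C3 has four single bonds, to N1, to the former H6 and to its two methyl groups. New on the right: the H6-C3 bond. Gone from the left: the B6-H6 bond. C3-N1 drops to a single bond.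

The one changed group stands on N1: methoxymethyl in the methoxymethyl member, 2-furyl in the 2-furyl member. On both sides it sits directly on N1, an atom whose bond to C3 changes, and one atom away from C3 and from B6. The methoxymethyl group joins N1 through its methylene carbon, which bears the oxygen; the 2-furyl group joins N1 through a carbon of its five-membered ring, next to the ring oxygen.

Both reaction energies are defined alike: the difference between the reactant and the product, each at its lowest located minimum, with the left-hand side subtracted; reaction energies are ranked with their signs, the more negative being the lower, and not ranked at 1.0 kcal/mol or less apart; the reaction energies compared come from the single level B3LYP-D3(BJ)/def2-SVP, for the gas phase; the same structures, optimised at B3LYP-D3(BJ)/def2-SVP, are used for both kinds of energy, and the harmonic frequencies come from that level; free energy is meant at 298.15 K, with each molecule as an ideal gas at 1 atm.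

In electronic energy, -31.7 kcal/mol is computed as the reaction energy of the methoxymethyl member, -35.5 kcal/mol as that of the 2-furyl member; the difference comes to 3.8 kcal/mol, and the lower value belongs to the 2-furyl member.

Taken in free energy, the reaction energy is -29.4 kcal/mol in the methoxymethyl member's case and -33.4 kcal/mol in the 2-furyl member's; the 2-furyl member's reaction energy is the lower of the two, by 4.0 kcal/mol.

The 2-furyl member's reaction energy less the methoxymethyl member's equals the energy of an exchange on paper, in which the 2-furyl member's reaction runs forwards and the methoxymethyl member's backwards.

The shifts from electronic energy to free energy are +2.3 kcal/mol (the methoxymethyl member) and +2.1 kcal/mol (the 2-furyl member); with its sign, the difference is -3.8 kcal/mol before and -4.0 kcal/mol after the change, 0.2 kcal/mol apart.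

For 115 pairs from 80 reactions of the class, this change of the kind of energy shifts a reaction energy by 2.0 kcal/mol and the difference within a pair by 0.6 kcal/mol, median sizes; in eight pairs out of ten the difference changes by at most 1.2 kcal/mol; for the 79 pairs that can be ranked in electronic energy, the ranking in free energy is the same in 63, reversed in none and too close to call in 16; that count includes this pair.

For one more pair from the class, take the difference as it stands in electronic energy and use that value in free energy: eight pairs out of ten stay within 1.2 kcal/mol; of the 79 ranked pairs the ranking survives in 63; single reaction energies are shifted at least twice as much, 2.0 kcal/mol against 0.6 kcal/mol in the median; whether the harmonic treatment is right in itself, these counts do not say.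

This pair's own difference changes by 0.2 kcal/mol between the two settings, within the rule's 1.2 kcal/mol; the 2-furyl member stays the lower member, in electronic energy and in free energy.

How often such an estimate holds was counted on some computed cases of the class; for further cases it may hold less often.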